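`COC(=O)C[N+:9](=[CH2:6])[O-:3].O=C1OC[CH:7]=[CH:5]1>>COC(=O)C[N:9]1[CH2:6][C@@H:7]2COC(=O)[C@@H:5]2[O:3]1`

`C1CC1[N+:9](=[CH2:6])[O-:3].O=C1OC[CH:7]=[CH:5]1>>O=C1OC[C@H:7]2[CH2:6][N:9](C3CC3)[O:3][C@@H:5]12`

The two reactions shown share their class: either one, taken from left to right as drawn, is a 1,3-dipolar cycloaddition of a nitrone to an alkene.

Common to the (methoxycarbonyl)methyl member and the cyclopropyl member: the left-hand side holds two molecules, a nitrone and the same five-membered unsaturated lactone. The alkene carbons of the lactone are C7 and C5, and C5 is the one attached to the carbonyl carbon. In the nitrone, C6 is a methylene end double-bonded to N9; N9 carries a formal positive charge and O3 a formal negative one. The right-hand side of each member holds one molecule with two fused five-membered rings. New there: C6-C7 forms and O3-C5 forms. C6-N9 drops to a single bond, and C7-C5 drops to a single bond. Both formal charges are gone. The new ring runs N9, C6, C7, C5, O3, and the lactone ring is fused to it at C7 and C5. The one changed group is the substituent on N9: (methoxycarbonyl)methyl in one member, cyclopropyl in the other. On the left-hand side it sits directly on N9, an atom whose bond to C6 changes. On the right-hand side it stays on N9, now the ring nitrogen, bonded to C6 and O3, the atoms that carry the new bonds.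

A difference of 1.0 kcal/mol or less is too close to call; above that, the lower reaction energy is the more negative or less positive one; structures are not part of the comparison: reactants and products are those optimised at B3LYP-D3(BJ)/def2-SVP for both levels; for both members the reaction energy is taken between the separate, relaxed molecules of the two sides, right-hand side less left-hand side; gas phase and electronic energy are common to the four reaction energies.

At B3LYP-D3(BJ)/def2-SVP the reaction energy of the (methoxycarbonyl)methyl member is -28.1 kcal/mol and that of the cyclopropyl member -26.2 kcal/mol; the (methoxycarbonyl)methyl member's reaction energy is the lower of the two, by 1.9 kcal/mol.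

The (methoxycarbonyl)methyl member's reaction energy at ωB97M-V/def2-TZVP amounts to -30.6 kcal/mol, the cyclopropyl member's to -30.3 kcal/mol: a difference of 0.3 kcal/mol, too close to call.

On paper, the cyclopropyl member's reaction forwards and the (methoxycarbonyl)methyl member's backwards add up to an exchange, whose energy is the cyclopropyl member's reaction energy less the (methoxycarbonyl)methyl member's.

From B3LYP-D3(BJ)/def2-SVP to ωB97M-V/def2-TZVP, -2.5 kcal/mol is the shift of the (methoxycarbonyl)methyl member's reaction energy and -4.1 kcal/mol that of the cyclopropyl member's; the difference was +1.9 kcal/mol and becomes +0.3 kcal/mol: a change of 1.6 kcal/mol.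

For this class the count runs over 278 pairs, which draw on 342 reactions: the median sizes are 3.6 kcal/mol for the shift of a reaction energy and 0.8 kcal/mol for the change of a difference; in eight pairs out of ten the change stays at 1.7 kcal/mol or less; for the 191 pairs that can be ranked at B3LYP-D3(BJ)/def2-SVP, the ranking at ωB97M-V/def2-TZVP is the same in 161, reversed in 1 and too close to call in 29; that count includes this pair.

If a further pair from the class is to be judged, take the difference as it stands at B3LYP-D3(BJ)/def2-SVP and use that value at ωB97M-V/def2-TZVP: eight pairs out of ten stay within 1.7 kcal/mol; the ranking is kept in 161 of 191 ranked pairs; the 0.8 kcal/mol of a difference compares with 3.6 kcal/mol for a reaction energy on its own: at least double; the accuracy of either level is not what these counts test.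

In this pair the difference changes by 1.6 kcal/mol, within the rule's 1.7 kcal/mol; at B3LYP-D3(BJ)/def2-SVP the lower reaction energy belongs to the (methoxycarbonyl)methyl member; at ωB97M-V/def2-TZVP the call is too close.

How often such an estimate holds was counted on some computed cases of the class; for further cases it may hold less often.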